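`C1N[C@H:4]1[C:3](=[O:6])[NH2:5]`

Six atoms form the ring in which the bonds change at the saddle point: H4, C4, O6, C3, N5 and H5. The reactant is `[NH2:5][C:3](=[O:6])[C@H:4]1CN1`, an aziridine whose ring carbon C4 carries H4 and the amide carbon C3. C3 holds the carbonyl oxygen O6 and the amide nitrogen N5, and H5 is a hydrogen on N5.

What has to happen for the products `[H][H]` and `[H]/[N:5]=[C:3]1\[O:6][C@:4]12CN2` to appear? C4-H4 breaks and N5-H5 breaks, and the two freed hydrogens join: H5-H4 forms. O6-C4 forms as well, so a three-membered ring of C3, O6 and C4 closes, and C4 becomes the atom shared by this ring and the aziridine. In the drawn structures C3-O6 drops to a single bond and N5-C3 rises to a double bond.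

How high is the saddle point of this step, and from where is the height counted? As a convention, barriers are counted from the minimum at the reactant end of the path; unless something else is named they are given in electronic energy, in the gas phase, at B3LYP-D3(BJ)/def2-SVP. For the level at which the geometries were found, the calculation gives a barrier of 98.3 kcal/mol in electronic energy above the minimum at the reactant end of the path at B3LYP-D3(BJ)/def2-SVP in the gas phase. Between the two ends it gives a reaction energy of 84.2 kcal/mol in electronic energy between the minima at the two ends of the path at B3LYP-D3(BJ)/def2-SVP in the gas phase.

What does the dispersion term contribute to this number? With the term left out, the calculation gives a barrier of 99.0 kcal/mol in electronic energy above the minimum at the reactant end of the path at B3LYP/def2-SVP//B3LYP-D3(BJ)/def2-SVP in the gas phase. By the calculation, at B3LYP-D3(BJ)/def2-SVP, in electronic energy, the D3(BJ) dispersion term moves the barrier, counted from the minimum at the reactant end of the path, by 0.7 kcal/mol, which counts as about the same.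

How does the number move at the next level in the series? There the calculation gives a barrier of 105.2 kcal/mol in electronic energy above the minimum at the reactant end of the path at M06-2X/def2-TZVP//B3LYP-D3(BJ)/def2-SVP in the gas phase. According to the calculation, going from B3LYP-D3(BJ)/def2-SVP to M06-2X/def2-TZVP//B3LYP-D3(BJ)/def2-SVP, in electronic energy in the gas phase, raises the barrier, counted from the minimum at the reactant end of the path, by 6.9 kcal/mol. For the two ends it gives a reaction energy of 82.0 kcal/mol in electronic energy between the minima at the two ends of the path at M06-2X/def2-TZVP//B3LYP-D3(BJ)/def2-SVP in the gas phase.

And at the remaining level? The two ends are separated there by a reaction energy of 82.7 kcal/mol in electronic energy between the minima at the two ends of the path at ωB97M-V/def2-TZVP//B3LYP-D3(BJ)/def2-SVP in the gas phase. For the saddle point the calculation gives a barrier of 103.6 kcal/mol in electronic energy above the minimum at the reactant end of the path at ωB97M-V/def2-TZVP//B3LYP-D3(BJ)/def2-SVP in the gas phase. By the calculation, going from B3LYP-D3(BJ)/def2-SVP to ωB97M-V/def2-TZVP//B3LYP-D3(BJ)/def2-SVP, in electronic energy in the gas phase, raises the barrier, counted from the minimum at the reactant end of the path, by 5.3 kcal/mol.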